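Which bonds have to be made and which broken in `[H]/[N:7]=[CH:1]/[CH:2]([C:5]#N)[OH:9]>>N#[C:5][CH:1]([NH2:7])[CH:2]=[O:9]`?

What is called its class here: steps of two public data sets, computed anew, whose bonds form, break and change in order between the same elements and in the same pattern as this one's.

Two bonds form and two break. C1-C5 forms and C2-C5 breaks; N7-H9 forms and O9-H9 breaks.

What is the starting molecule? It is a chain of three carbons with a nitrile at one end and an imine at the other. C5 is the nitrile carbon, triple-bonded to a nitrogen that carries no label. C1 is the imine carbon: it bears one hydrogen and is double-bonded to N7, which bears a hydrogen of its own. Between them stands C2, which bears one hydrogen, the cyano group through C5, and the hydroxyl group of O9 with H9. Neither side of the arrow carries a formal charge.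

What travels, and between which atoms? The cyano group passes from C2 to the neighbouring C1, and its triple bond stays as drawn. H9 passes from O9 to N7. C1 and C2 stay bonded to each other on both sides of the arrow.

Which bonds keep their atoms and change their order? C2-O9 rises to a double bond. C1-N7 drops to a single bond.

What shape do the reacting atoms take at the saddle point? They form a ring of six atoms, running C1, C5, C2, O9, H9, N7.

What does the product hold that is new? It is an isomer of the reactant and an aldehyde: C2 bears its hydrogen and the double bond to O9, while C1 bears its hydrogen, the cyano group and the amino group of N7.

Geometries from B3LYP-D3(BJ)/def2-SVP; on them electronic energies in the gas phase, barriers from the minimum at the reactant end of the path. From B3LYP/def2-SVP to B3LYP-D3(BJ)/def2-SVP this step's barrier goes from 35.8 kcal/mol to 35.7 kcal/mol: by -0.1 kcal/mol. The class's own record, 31 steps computed alike: a median move of -0.7 kcal/mol, eight of ten from -1.4 kcal/mol to +0.1 kcal/mol: this step lies inside that span. What to allow for on a next step of this class computed alike: 0.8 kcal/mol around the barrier at B3LYP/def2-SVP with the class's median added, as in eight of ten or more of these steps. For this step the sum is 35.1 kcal/mol and the barrier at B3LYP-D3(BJ)/def2-SVP 35.7 kcal/mol: 0.6 kcal/mol apart, within the allowance; without the median added the miss is 0.1 kcal/mol; this step is one of the 31 steps counted.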